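In `CC(=O)[CH:3]=[N+:8]=[N-:6].CCC[C:1](C)=[CH2:7]>>CCC[C@@:1]1(C)[N:6]=[N:8][C@H:3](C(C)=O)[CH2:7]1`, two bonds have to be made, C3-C7 and N6-C1, and none is drawn as broken outright. C3-N8 drops to a single bond, and so does C7-C1. The step drawn here, read from left to right, is a 1,3-dipolar cycloaddition of a diazo compound to an alkene.

What do the drawn structures show around these bonds? C3 carries the acetyl group and one hydrogen. C7 is the methylene end of the alkene, and C1 is its other end, bearing a methyl and a propyl group. In the product, C1, N6, N8, C3 and C7 stand in a ring of five atoms.

Where was the saddle point located? It and the minima on both sides were optimised at B3LYP-D3(BJ)/def2-SVP in the gas phase. At the saddle point the reacting atoms form a ring of five atoms, and the arrangement is s-trans: the oxygen of the carbonyl group on C3 lies on the side of its bond to C3 away from the double bond C3-N8. Every other level here is a single point on this set of geometries, which stays fixed while the energy evaluation changes.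

How high is the barrier of this step, and what does each of the other levels do to that number? Unless something else is named, barriers are counted from the separated molecules and given in electronic energy, in the gas phase, at B3LYP-D3(BJ)/def2-SVP.

The shifts come first, one functional after another and, within a functional, one basis set after another. In electronic energy in the gas phase, the change from B3LYP-D3(BJ)/def2-SVP to B3LYP/6-31G(d)//B3LYP-D3(BJ)/def2-SVP raises the barrier, counted from the separated molecules, by 6.4 kcal/mol. Turning to a second functional, in electronic energy in the gas phase, the change from B3LYP-D3(BJ)/def2-SVP to ωB97X-D/def2-SVP//B3LYP-D3(BJ)/def2-SVP raises the barrier, counted from the separated molecules, by 3.0 kcal/mol. With that functional and another basis set, in electronic energy in the gas phase, the change from B3LYP-D3(BJ)/def2-SVP to ωB97X-D/def2-TZVP//B3LYP-D3(BJ)/def2-SVP raises the barrier, counted from the separated molecules, by 6.1 kcal/mol. For a third functional, in electronic energy in the gas phase, the change from B3LYP-D3(BJ)/def2-SVP to ωB97M-V/def2-TZVP//B3LYP-D3(BJ)/def2-SVP raises the barrier, counted from the separated molecules, by 3.8 kcal/mol.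

What, then, are the barriers themselves? The reference point is a barrier that comes to 16.1 kcal/mol above the separated molecules, in electronic energy at B3LYP-D3(BJ)/def2-SVP in the gas phase. In the same order, the calculation next has a barrier that comes to 22.5 kcal/mol above the separated molecules, in electronic energy at B3LYP/6-31G(d)//B3LYP-D3(BJ)/def2-SVP in the gas phase. The second functional contributes a barrier that comes to 19.1 kcal/mol above the separated molecules, in electronic energy at ωB97X-D/def2-SVP//B3LYP-D3(BJ)/def2-SVP in the gas phase. Its other basis set yields a barrier that comes to 22.2 kcal/mol above the separated molecules, in electronic energy at ωB97X-D/def2-TZVP//B3LYP-D3(BJ)/def2-SVP in the gas phase. The series closes with a barrier that comes to 19.9 kcal/mol above the separated molecules, in electronic energy at ωB97M-V/def2-TZVP//B3LYP-D3(BJ)/def2-SVP in the gas phase.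

And what of the whole step, from the two separate molecules to the ring of the product? The reference point here is a reaction energy that comes to -28.6 kcal/mol between the separate, relaxed molecules of the two sides, in electronic energy at B3LYP-D3(BJ)/def2-SVP in the gas phase. The next entry is a reaction energy that comes to -24.2 kcal/mol between the separate, relaxed molecules of the two sides, in electronic energy at B3LYP/6-31G(d)//B3LYP-D3(BJ)/def2-SVP in the gas phase. The second functional contributes a reaction energy that comes to -36.3 kcal/mol between the separate, relaxed molecules of the two sides, in electronic energy at ωB97X-D/def2-SVP//B3LYP-D3(BJ)/def2-SVP in the gas phase. Its other basis set yields a reaction energy that comes to -31.0 kcal/mol between the separate, relaxed molecules of the two sides, in electronic energy at ωB97X-D/def2-TZVP//B3LYP-D3(BJ)/def2-SVP in the gas phase. The series closes with a reaction energy that comes to -34.5 kcal/mol between the separate, relaxed molecules of the two sides, in electronic energy at ωB97M-V/def2-TZVP//B3LYP-D3(BJ)/def2-SVP in the gas phase.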